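The bonds to be made and broken carry their atom labels in the drawing: `[CH:2]#[N+:5][CH2-:9].C[C:1](C(F)F)=[O:8]>>C[C@@:1]1(C(F)F)[CH:2]=[N:5][CH2:9][O:8]1`. As drawn, from left to right, this step is a 1,3-dipolar cycloaddition of a nitrile ylide to a carbonyl group. Two bonds form, C2-C1 and C9-O8, and no bond breaks; C1-O8 drops to a single bond. The left side holds two molecules. The nitrile ylide `[CH:2]#[N+:5][CH2-:9]` is a chain of three atoms: C2, which bears one hydrogen, the formally positive N5, and the methylene carbon C9 with its formal negative charge. The ketone `C[C:1](=[O:8])C(F)F` has its carbonyl carbon C1 bonded to O8, a methyl group and a difluoromethyl group. The right side holds one molecule, `C[C@@:1]1(C(F)F)[CH:2]=[N:5][CH2:9][O:8]1`, a neutral five-membered ring in which C2, with its hydrogen, is double-bonded to N5, and the methylene carbon C9 lies between N5 and O8. C1 is a stereocentre there, bearing the methyl group, the difluoromethyl group, C2 and O8, with one configuration drawn.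

Electronic energies in the gas phase are used throughout; one set of geometries, optimised at B3LYP-D3(BJ)/def2-SVP, serves both levels; by reaction energy is meant the difference between the separate, relaxed molecules of the two sides. From B3LYP/def2-SVP to B3LYP-D3(BJ)/def2-SVP this step's reaction energy goes from -51.8 kcal/mol to -57.2 kcal/mol: the reaction energy shifts by -5.4 kcal/mol. For this class (51 counted steps), the shift has its median at -7.0 kcal/mol; -8.4 kcal/mol to -4.8 kcal/mol holds eight of ten; this step, one of those counted, lies inside that span. For a further step of this class, take 7.0 kcal/mol off its reaction energy at B3LYP/def2-SVP to estimate the one at B3LYP-D3(BJ)/def2-SVP, give or take 2.2 kcal/mol, that span's farthest reach from its median; what the margin covers is the shift's spread among the counted steps, not the error of either level. For this step the rule yields -51.8 kcal/mol less 7.0 kcal/mol, that is -58.8 kcal/mol; at B3LYP-D3(BJ)/def2-SVP the calculation gives -57.2 kcal/mol; the two values lie 1.6 kcal/mol apart, inside the margin.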